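`C[C:2]#[CH:1].N#CC[S:4][OH:9]`

Question: how high is the barrier of the step below at each level of theory, and what is its reaction energy at each?

In the alkyne, C1 carries a hydrogen and C2 carries a methyl group. In the partner, S4 carries a cyanomethyl group and O9, and O9 carries H9. The reaction as drawn is `C[C:2]#[CH:1].N#CC[S:4][OH:9]>>C/[CH:2]=[CH:1]/[S@@:4](CC#N)=[O:9]`. Reading the two sides, C2-H9 and C1-S4 form in this step, and O9-H9 breaks. In the product, S4 sits on C1 and the former H9 sits on C2, the methyl group stays on C2, the cyanomethyl group stays on S4, and O9 stays on S4. The carbon-carbon triple bond of the alkyne appears as a double bond on the right-hand side, and S4-O9 goes from a single to a double bond.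

The step drawn here, read from left to right, is a syn addition of a sulfenic acid to an alkyne over five centres, giving the vinyl sulfoxide.

How high is the saddle point of this step above the two molecules, what energy separates the two sides, and how far do these numbers differ from one level to another? The saddle point and the minima on both sides were optimised at B3LYP-D3(BJ)/def2-SVP, and every other level named here is a single point on those structures.

The setting, unless another is named: electronic energy, B3LYP-D3(BJ)/def2-SVP, the gas phase, with a barrier measured from the separated molecules. For the climb, the calculation arrives at a 13.1 kcal/mol barrier above the separated molecules, in electronic energy at B3LYP-D3(BJ)/def2-SVP in the gas phase. The two sides of the step stand apart by a reaction energy of -24.7 kcal/mol between the separate, relaxed molecules of the two sides, in electronic energy at B3LYP-D3(BJ)/def2-SVP in the gas phase.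

The first single point to take is the one whose name departs from the optimisation level in the basis set alone, B3LYP-D3(BJ)/6-31G(d). What becomes of the two numbers there? The climb comes out as a 12.6 kcal/mol barrier above the separated molecules, in electronic energy at B3LYP-D3(BJ)/6-31G(d)//B3LYP-D3(BJ)/def2-SVP in the gas phase. The two sides stand apart by a reaction energy of -30.6 kcal/mol between the separate, relaxed molecules of the two sides, in electronic energy at B3LYP-D3(BJ)/6-31G(d)//B3LYP-D3(BJ)/def2-SVP in the gas phase. Set against B3LYP-D3(BJ)/def2-SVP, B3LYP-D3(BJ)/6-31G(d)//B3LYP-D3(BJ)/def2-SVP moves the barrier, counted from the separated molecules, by 0.5 kcal/mol: the two values count as about the same; both barriers are in electronic energy in the gas phase.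

Two levels with other functionals remain, and both use one basis set. Next in line is M06-2X/def2-TZVP. For this single point the step has a 20.0 kcal/mol barrier above the separated molecules, in electronic energy at M06-2X/def2-TZVP//B3LYP-D3(BJ)/def2-SVP in the gas phase. Its energy balance is a reaction energy of -25.7 kcal/mol between the separate, relaxed molecules of the two sides, in electronic energy at M06-2X/def2-TZVP//B3LYP-D3(BJ)/def2-SVP in the gas phase. Set against B3LYP-D3(BJ)/def2-SVP, M06-2X/def2-TZVP//B3LYP-D3(BJ)/def2-SVP raises the barrier, counted from the separated molecules, by 6.9 kcal/mol; both barriers are in electronic energy in the gas phase.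

One more single point remains. What does it give for the same saddle point? The step has a 19.0 kcal/mol barrier above the separated molecules, in electronic energy at ωB97X-D/def2-TZVP//B3LYP-D3(BJ)/def2-SVP in the gas phase. Its energy balance is a reaction energy of -30.4 kcal/mol between the separate, relaxed molecules of the two sides, in electronic energy at ωB97X-D/def2-TZVP//B3LYP-D3(BJ)/def2-SVP in the gas phase. Set against B3LYP-D3(BJ)/def2-SVP, ωB97X-D/def2-TZVP//B3LYP-D3(BJ)/def2-SVP raises the barrier, counted from the separated molecules, by 5.9 kcal/mol; both barriers are in electronic energy in the gas phase.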